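Two bonds are at stake in `CC(C)(C)/[CH:3]=[CH:4]/[CH2:6][Se@@:9](C)=[O:1]>>CC(C)(C)[C@H:3]([O:1][Se:9]C)[CH:4]=[CH2:6]`: C3-O1 has to form and C6-Se9 has to break.

As drawn, from left to right, this step is a [2,3]-sigmatropic rearrangement of an allylic sulfoxide or selenoxide (the Mislow-Evans type).

What is the molecule on the left? It is an allylic selenoxide. Se9 is a stereocentre as drawn, bonded to a methyl group, to C6 and, by a double bond, to O1. The methylene carbon C6 is joined to C4, and C4 is double-bonded to C3. The tert-butyl group on C3 and the carbon C6 stand trans across that double bond.

What is the molecule on the right? It is a selenenate ester. O1 bridges C3 and Se9, and Se9 has two single bonds, one to O1 and one to its methyl group.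

What sits at the new stereocentre? C3 carries a hydrogen, the tert-butyl group, O1 and C4. The drawing fixes one configuration there. C4 carries one hydrogen, and C6 is a methylene end, which makes a vinyl group on C3.

What becomes of the other bonds in the drawing? C3-C4 drops to a single bond, C4-C6 rises to a double bond, and Se9-O1 drops to a single bond.

All energies are electronic energies in the gas phase; the geometries come from B3LYP-D3(BJ)/def2-SVP and stay the same at both levels; by reaction energy is meant the difference between the reactant and the product, each at its lowest located minimum.

This step's reaction energy is -18.1 kcal/mol at B3LYP-D3(BJ)/def2-SVP and -15.5 kcal/mol at ωB97M-V/def2-TZVP; the shift is +2.6 kcal/mol.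

In this class, with 139 steps counted, the same change of level shifts the reaction energy by +8.8 kcal/mol in the median, by +2.1 kcal/mol to +10.7 kcal/mol in eight of ten; among those counted, this step lies inside that span.

On a further step of the class, its reaction energy at B3LYP-D3(BJ)/def2-SVP plus 8.8 kcal/mol stands for the one at ωB97M-V/def2-TZVP, with a margin of 6.7 kcal/mol (how far the span above reaches from its median); that margin is on the change of level alone.

Worked on this step, -18.1 kcal/mol plus 8.8 kcal/mol makes -9.3 kcal/mol; at ωB97M-V/def2-TZVP the calculation gives -15.5 kcal/mol; 6.2 kcal/mol apart, inside the margin.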